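Start with the bonds, and read them off the step as drawn: `O=[C:3]1[CH:5]=[C:1](c2ccccc2F)[C@H:4]1Cl>>O=[C:3]=[CH:5]/[C:1](c1ccccc1F)=[CH:4]\Cl`. What has to go? C3-C4 breaks, and the four-membered ring opens there. What has to be made? No bond forms between atoms that were apart, so look at the bonds that stay. C3-C5 rises to a double bond, and C3 ends up doubly bonded to both oxygen and C5. C1-C4 rises to a double bond as well. C5-C1 drops to a single bond. And the substituents? The fluorophenyl ring stays on C1, and the chlorine stays on C4, which also keeps its one hydrogen.

As drawn, from left to right, this step is an electrocyclic ring opening of a cyclobutenone to a vinylketene.

Now, what do you still have to settle? How high is the barrier between these two structures? Does its value change when you change the method on the same geometries? What happens to it in a continuum solvent? And where does the step end in energy, relative to where it began? Keep one thing in mind as we go: a single saddle point can carry several barrier numbers, all of them correct.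

Before any number, fix the terms: unless something else is named, barriers are counted from the reactant at its lowest located minimum and given in electronic energy, in the gas phase, at ωB97M-V/def2-TZVP//B3LYP-D3(BJ)/def2-SVP.

For our ring opening, the calculation gives a barrier of 37.1 kcal/mol above the reactant at its lowest located minimum, in electronic energy at ωB97M-V/def2-TZVP//B3LYP-D3(BJ)/def2-SVP in the gas phase.

Now keep the geometries and vary the method. What comes out? The barrier in electronic energy above the reactant at its lowest located minimum in the gas phase, always with the saddle point and the minima on both sides as optimised at B3LYP-D3(BJ)/def2-SVP, comes to 34.9 kcal/mol at B3LYP-D3(BJ)/def2-SVP, 33.2 kcal/mol at B3LYP-D3(BJ)/def2-TZVP, 39.8 kcal/mol at ωB97X-D/def2-SVP and 37.1 kcal/mol at ωB97M-V/def2-TZVP.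

How far does each level stand from the one that produced the geometries? Take two comparisons, one at a time. For the first, in electronic energy in the gas phase, the change from B3LYP-D3(BJ)/def2-SVP to B3LYP-D3(BJ)/def2-TZVP//B3LYP-D3(BJ)/def2-SVP lowers the barrier, counted from the reactant at its lowest located minimum, by 1.7 kcal/mol. For the second, in electronic energy in the gas phase, the change from B3LYP-D3(BJ)/def2-SVP to ωB97X-D/def2-SVP//B3LYP-D3(BJ)/def2-SVP raises the barrier, counted from the reactant at its lowest located minimum, by 4.9 kcal/mol.

Last comes the medium: two solvents, each in two continuum models. What happens to the barrier? Begin with the first solvent. The barrier, counted from the reactant at its lowest located minimum, rises by 1.1 kcal/mol on the way from the gas phase into a conductor-like polarizable continuum model of acetonitrile, at B3LYP-D3(BJ)/def2-SVP, in electronic energy. Beside that, the barrier, counted from the reactant at its lowest located minimum, rises by 1.5 kcal/mol on the way from the gas phase into the SMD (solvation model based on density) continuum model of acetonitrile, at B3LYP-D3(BJ)/def2-SVP, in electronic energy.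

Now turn to the second solvent. The barrier, counted from the reactant at its lowest located minimum, moves by 0.6 kcal/mol on the way from the gas phase into a conductor-like polarizable continuum model of toluene, at B3LYP-D3(BJ)/def2-SVP, in electronic energy: the two values count as about the same. Beside that, the barrier, counted from the reactant at its lowest located minimum, rises by 1.1 kcal/mol on the way from the gas phase into the SMD (solvation model based on density) continuum model of toluene, at B3LYP-D3(BJ)/def2-SVP, in electronic energy.

And where does the step lead? The ring opening has a reaction energy of 1.2 kcal/mol between the minima at the two ends of the path, in electronic energy at ωB97M-V/def2-TZVP//B3LYP-D3(BJ)/def2-SVP in the gas phase. It also shows a reaction energy of -1.0 kcal/mol between the minima at the two ends of the path, in electronic energy at B3LYP-D3(BJ)/def2-SVP in the gas phase.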